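How does this azide add to this alkene, bond by bond?

Two bonds have to be made in `COC[N:8]=[N+:9]=[N-:3].CC(C)[C:1](C)=[CH2:4]>>COC[N:8]1[N:9]=[N:3][CH2:4][C@:1]1(C)C(C)C`: N8-C1 and N3-C4. N8-N9 drops to a single bond, and C1-C4 drops to a single bond. Let us read the partners atom by atom. In the azide `COC[N:8]=[N+:9]=[N-:3]` the chain of three nitrogens runs N8, N9, N3. N8 carries the methoxymethyl group, N9 bears the formal plus charge and N3 bears the formal minus charge. In the alkene `CC(C)[C:1](C)=[CH2:4]` the double bond is C1-C4: C1 carries a methyl group and an isopropyl group, and C4 is a methylene end. The drawn product `COC[N:8]1[N:9]=[N:3][CH2:4][C@:1]1(C)C(C)C` contains a five-membered ring made of N8, N9, N3, C4 and C1 in turn. Each end of the azide chain is bonded to one alkene carbon there: N8 to C1 and N3 to C4. C1 now carries four different groups. Keep these labels at hand, as the rest of the answer goes by them.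

The step drawn here, read from left to right, is a 1,3-dipolar cycloaddition of an azide to an alkene.

Now to the calculation, which needs two conventions. Unless something else is named, an energy here is an electronic energy at B3LYP-D3(BJ)/def2-SVP in the gas phase and a barrier is counted from the complex of the two partners. The bond orders are of Wiberg's kind, in the IAO basis and the charges are IAO charges. Along the path the bonds change in one stage.

Take the two new bonds, N8-C1 and N3-C4, and read their atoms along the path. The point at 2% of the stretch of the path in which the bonds change has an electronic energy at B3LYP-D3(BJ)/def2-SVP in the gas phase of 9.8 kcal/mol above the complex of the two partners, with 2.54 Å for N8-C1 (bond order 0.05), 2.62 Å for N3-C4 (0.06).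

Where does the transition state lie? The transition state comes at 41% of the stretch of the path in which the bonds change. How high does it stand? The calculation arrives at a barrier that comes to 17.3 kcal/mol above the complex of the two partners, in electronic energy at B3LYP-D3(BJ)/def2-SVP in the gas phase. Next to that comes a barrier that comes to 22.3 kcal/mol above the complex of the two partners, in electronic energy at ωB97M-V/def2-TZVP//B3LYP-D3(BJ)/def2-SVP in the gas phase. How far have the bond changes come there? Judged by how far the bond changes have come at the transition state, 33% on average (under 40% early, over 60% late), the transition state is early; the per cent of the stretch says where it lies on the way, which is another measure.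

Back to N8-C1 and N3-C4, this time at the transition state. The point at 41% of the stretch of the path in which the bonds change has an electronic energy at B3LYP-D3(BJ)/def2-SVP in the gas phase of 17.3 kcal/mol above the complex of the two partners, with 2.23 Å for N8-C1 (bond order 0.27), 2.13 Å for N3-C4 (0.37). In the calculation, the path goes on beyond the point at 41% of that stretch: the energy there is still 42.5 kcal/mol above the minimum at the product end of the path. The calculation records a -25.2 kcal/mol reaction energy between the minima at the two ends of the path, in electronic energy at B3LYP-D3(BJ)/def2-SVP in the gas phase.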